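What sits on the reacting atoms? Take the methoxy member, drawn as `CO[C:4]1=[CH:2][CH:3]=[CH:7]C1.c1coc(C[CH:1]=[O:8])n1>>CO[C@:4]12C[C@H:7]([CH:3]=[CH:2]1)[O:8][C@@H:1]2Cc1ncco1`. Its diene `CO[C:4]1=[CH:2][CH:3]=[CH:7]C1` is a five-membered ring with the double bonds C4-C2 and C3-C7, and a ring methylene joins C4 to C7. C4 carries the methoxy group, while C7 carries a hydrogen. The aldehyde `[O:8]=[CH:1]Cc1ncco1` has C1 doubly bonded to O8, and C1 also bears a hydrogen and a methylene link to a five-membered ring holding one nitrogen and one oxygen.

Which bonds change? Two bonds form, C4-C1 and C7-O8, and the reacting atoms make up a ring of six atoms at the transition state. C2-C3 rises to a double bond. C4-C2 drops to a single bond, C3-C7 drops to a single bond, and C1-O8 drops to a single bond.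

What differs between the members? The aldehyde stays the same, and the group on C4 varies. The methoxy member and the chloro member, `Cl[C:4]1=[CH:2][CH:3]=[CH:7]C1`, tie C4 to an atom other than carbon: oxygen in one, chlorine in the other. The ethyl member, `CC[C:4]1=[CH:2][CH:3]=[CH:7]C1`, and the methoxycarbonyl member, `COC(=O)[C:4]1=[CH:2][CH:3]=[CH:7]C1`, tie C4 to carbon. That carbon has single bonds alone in the ethyl group, and it carries a carbon-oxygen double bond in the methoxycarbonyl group. In all four the group stands directly on an atom that takes a new bond.

What should that group do to the barrier? The forecaster reasoned that C4 would attack the electrophilic carbonyl carbon C1. It reasoned that a group pushing electron density onto C4 should lower the barrier. The methoxy group should therefore give the lowest barrier as a strong donor on the attacking carbon, though the premise that it pushes density onto C4 is probably mistaken, since such a donor mainly enriches C2 and the far end, C7. The ethyl group was thought to be a weak donor and should come next. The forecaster judged that the chloro group would mildly deactivate the diene and would sit above ethyl. The forecaster reasoned that the methoxycarbonyl group would pull density out of C4 and would give the highest barrier.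

Now the energies. The setting, unless another is named: electronic energy, ωB97M-V/def2-TZVP//B3LYP-D3(BJ)/def2-SVP, the gas phase, with a barrier measured from the separated molecules.

Where do the four barriers come out? The blind forecast that the barriers would rise in the order the methoxy member, the ethyl member, the chloro member and the methoxycarbonyl member does not hold: in rising order of the barrier in electronic energy above the separated molecules at ωB97M-V/def2-TZVP//B3LYP-D3(BJ)/def2-SVP in the gas phase: the ethyl member, 16.1 kcal/mol, and the chloro member, 16.3 kcal/mol, and the methoxycarbonyl member, 16.5 kcal/mol, about the same; the methoxy member, 19.6 kcal/mol. Across the four members the calculation finds a range of 3.5 kcal/mol between the lowest and the highest value of the barrier in electronic energy above the separated molecules at ωB97M-V/def2-TZVP//B3LYP-D3(BJ)/def2-SVP in the gas phase in the series.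

Does the reaction energy change from member to member as well? In rising order of the reaction energy in electronic energy between the separate, relaxed molecules of the two sides at ωB97M-V/def2-TZVP//B3LYP-D3(BJ)/def2-SVP in the gas phase: the chloro member, -15.0 kcal/mol, and the ethyl member, -14.7 kcal/mol, about the same; the methoxycarbonyl member, -13.0 kcal/mol; the methoxy member, -11.4 kcal/mol.

The next question concerns the bonds at the saddle point. Bond orders are Wiberg bond orders in the IAO basis, at B3LYP-D3(BJ)/def2-SVP. The transition state is central in all four members.

How far has the carbon-carbon bond come? In the first pair, C4-C1 stands at 53% of its change in bond order at the transition state of the methoxy member, and C4-C1 stands at 53% of its change in bond order at the transition state of the chloro member. In the second pair, C4-C1 stands at 54% of its change in bond order at the transition state of the ethyl member, and C4-C1 stands at 51% of its change in bond order at the transition state of the methoxycarbonyl member.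

And the carbon-oxygen bond that closes the ring? In rising order of the share of its change in bond order that C7-O8 has made at the transition state: the chloro member, 37%, and the ethyl member, 39%, and the methoxy member, 39%, about the same; the methoxycarbonyl member, 46%.

How evenly do the two new bonds change? In rising order of the synchronicity at the transition state: the chloro member, 0.83, and the ethyl member, 0.84, and the methoxy member, 0.84, about the same; the methoxycarbonyl member, 0.95.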